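`CC(C)[C:1]1=[CH:2][CH2:6][S:3][CH:9]=[CH:8]1`

An isopropyl group stands on C1, the one substituent on the ring of the reactant in `CC(C)[C:1]1=[CH:2][CH2:6][S:3][CH:9]=[CH:8]1>>CC(C)/[C:1]([CH:2]=[CH2:6])=[CH:8]/[CH:9]=[S:3]`. C2, C8 and C9 each carry one hydrogen, and C6 is a methylene carbon with C2 on one side and S3 on the other. As drawn, from left to right, this step is a six-electron ring opening of a 2H-thiopyran, in which the bond from sulfur to the saturated ring carbon breaks, to an open-chain thiocarbonyl compound with a cis middle double bond. The reactant ring holds six atoms, five carbons and S3, and its two double bonds are C2-C1 and C8-C9, joined through C1-C8. S3 has two carbon neighbours, C6 and C9. When S3-C6 breaks, C6-C2 rises to a double bond, C2-C1 drops to a single bond, C1-C8 rises to a double bond, C8-C9 drops to a single bond, and S3-C9 rises to a double bond. The new chain, `[CH2:6]=[CH:2]/[C:1](=[CH:8]\[CH:9]=[S:3])C(C)C`, ends at C6 in a methylene end and at S3 in a thiocarbonyl sulfur on C9. Counted from the reactant at its lowest located minimum: electronic energies, gas phase, geometries from B3LYP-D3(BJ)/def2-SVP throughout. The barrier of this step: 23.7 kcal/mol at B3LYP-D3(BJ)/def2-SVP; 31.3 kcal/mol at ωB97M-V/def2-TZVP; the move, +7.6 kcal/mol. Computed alike, 290 steps of its class show a median move of +8.0 kcal/mol; eight of ten are found in the span from +7.2 kcal/mol to +8.5 kcal/mol: this step lies inside that span. For a next step of this class computed alike, add the class's median to its barrier at B3LYP-D3(BJ)/def2-SVP and allow 0.8 kcal/mol either way for the barrier at ωB97M-V/def2-TZVP: in eight of ten cases or more a counted step stayed within the allowance. Left as they are, this step's two barriers are 7.6 kcal/mol apart; the sum with the median is 31.7 kcal/mol, 0.4 kcal/mol the distance left: within the allowance. This step belongs to the 290 steps counted.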